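`[H]/N=[C:7]1/C[CH-:3][O+]=[C:8](O)[O:6]1`

Two bonds carry this rearrangement. C3-C7 forms, and C7-O6 breaks. Beside them stand C8-O6, which rises to a double bond in the drawn product, and the bond between C8 and the positively charged ring oxygen, which drops to a single bond. A sceptic takes nothing beyond that from the drawing, so let us see what the drawing does say.

The reactant is `[H]/N=[C:7]1/C[CH-:3][O+]=[C:8](O)[O:6]1`. It is a six-membered ring. C3 bears a formal negative charge and is bonded to a ring oxygen that bears a formal positive charge. That oxygen is doubly bonded to C8, C8 carries a hydroxyl group and is bonded to O6, and O6 is bonded to C7. C7 holds the exocyclic imine nitrogen, and a methylene group links C7 back to C3. The product is `[H]/N=[C:7]1/C[CH:3]1O[C:8](O)=[O:6]`. In it C3, C7 and the methylene carbon make a three-membered ring that still carries the imine, and C3 holds the oxygen of a carbonic acid monoester group in which O6 has become the carbonyl oxygen. Both formal charges are gone.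

At the saddle point the reacting atoms form a ring of five atoms. What remains open? Where on the path does the transition state lie? How high is it? What do the lengths of the two bonds look like at points further along? How does the energy stand near the product end?

A word on measure is needed, for a bond that is partly there has to be graded by something: bond orders are Wiberg bond orders in the IAO basis. With that in hand, the position of the saddle point can be asked for, and the transition state comes at 34% of the stretch of the path in which the bonds change. Is that an early or a late place, going by the bonds themselves? In the computed path, judged by how far the bond changes have come, the transition state is early.

Now the height. An energy means nothing until its convention is fixed: unless something else is named, an energy here is an electronic energy at B3LYP-D3(BJ)/def2-SVP in the gas phase, and a barrier is counted from the minimum at the reactant end of the path. The climb along this path comes out as a barrier of 8.8 kcal/mol in electronic energy above the minimum at the reactant end of the path at B3LYP-D3(BJ)/def2-SVP in the gas phase. How does the figure stand when the same geometries are given to a second functional with a wider basis? The single-point energies yield a barrier of 7.5 kcal/mol in electronic energy above the minimum at the reactant end of the path at ωB97M-V/def2-TZVP//B3LYP-D3(BJ)/def2-SVP in the gas phase.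

Do the bond changes come in separate episodes, with a pause between them? According to the calculation, along the path the bonds change in one stage.

Past the saddle point, the thing to look at is the pair of distances from C7, one to the carbon C3 and one to the oxygen O6, each with its bond order. A point beyond the top gives them: 49% into the stretch of the path in which the bonds change, the electronic energy at B3LYP-D3(BJ)/def2-SVP in the gas phase stands at 5.6 kcal/mol above the minimum at the reactant end of the path; C3-C7 is 1.99 Å long (bond order 0.52), C7-O6 is 1.90 Å long (0.29).

What is left to ask is how the molecule looks where the bond changes are close to their end. There the three-membered ring and the freed carbonate oxygen are the features to inspect, along with the energy relative to the starting minimum. For that end of the path the optimised geometries show that 98% into that stretch the energy stands at -25.4 kcal/mol; C3-C7 is 1.57 Å long (bond order 0.91), C7-O6 is 2.23 Å long (0.06).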